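`C[N:4]=[CH2:9].N[CH:1]=[O:5]`

Notes to self on the four-ring closure. The ring of atoms in which the bonds change is C1, O5, C9 and N4: at the saddle point the reacting atoms form a ring of four atoms. The whole step is `C[N:4]=[CH2:9].N[CH:1]=[O:5]>>C[N:4]1[CH:1](N)[O:5][CH2:9]1`.

Reading the reactants off the drawings. The imine `C[N:4]=[CH2:9]` has a methyl group on N4 and a methylene end at C9. The amide `N[CH:1]=[O:5]` has an amino group and one hydrogen on C1, and O5 as the carbonyl oxygen. In the product `C[N:4]1[CH:1](N)[O:5][CH2:9]1` N4 is joined to C1 and C9 is joined to O5. Bookkeeping: N4-C1 forms and C9-O5 forms. C1-O5 drops to a single bond, and C9-N4 drops to a single bond. Two new bonds and two double bonds given up, nothing else touched; the methyl group stays on N4 and the amino group stays on C1.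

The saddle point and the minima on both sides were optimised at B3LYP-D3(BJ)/def2-SVP in the gas phase. Every other level below is a single point on those geometries, so only the energy evaluation changes from one entry to the next.

Questions to keep in mind for later. How high is the climb from the two separate molecules to this saddle point? How much does that number move when the level changes? Which way does it move at each of the other levels? What does the dispersion term alone do to it?

Convention before any number: energies are given in electronic energy at B3LYP-D3(BJ)/def2-SVP in the gas phase, unless something else is named, and a barrier is counted from the separated molecules.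

For the geometry's own level the calculation gives a barrier in electronic energy above the separated molecules at B3LYP-D3(BJ)/def2-SVP in the gas phase that comes to 45.1 kcal/mol. Taking the same functional with the dispersion term left off, the calculation gives a barrier in electronic energy above the separated molecules at B3LYP/def2-SVP//B3LYP-D3(BJ)/def2-SVP in the gas phase that comes to 49.2 kcal/mol. Next level in the list, and the calculation gives a barrier in electronic energy above the separated molecules at M06-2X/def2-TZVP//B3LYP-D3(BJ)/def2-SVP in the gas phase that comes to 46.3 kcal/mol. For the remaining level the calculation gives a barrier in electronic energy above the separated molecules at ωB97M-V/def2-TZVP//B3LYP-D3(BJ)/def2-SVP in the gas phase that comes to 45.8 kcal/mol.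

Now the shifts against the geometry's own level, same order. On the dispersion term, the calculation finds that at B3LYP-D3(BJ)/def2-SVP, in electronic energy, the D3(BJ) dispersion term lowers the barrier, counted from the separated molecules, by 4.1 kcal/mol. Then, by the calculation, going from B3LYP-D3(BJ)/def2-SVP to M06-2X/def2-TZVP//B3LYP-D3(BJ)/def2-SVP, in electronic energy in the gas phase, raises the barrier, counted from the separated molecules, by 1.2 kcal/mol. Finally, again by the calculation, going from B3LYP-D3(BJ)/def2-SVP to ωB97M-V/def2-TZVP//B3LYP-D3(BJ)/def2-SVP, in electronic energy in the gas phase, moves the barrier, counted from the separated molecules, by 0.7 kcal/mol, which counts as about the same.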